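`c1ccc([N-:7][N+:4]#[CH:2])cc1.c1ccc([C:3]#[CH:8])nc1`

A phenyl ring sits on N7 of the nitrile imine `c1ccc([N-:7][N+:4]#[CH:2])cc1`. N7 bears the formal negative charge and is bonded to N4, which bears the formal positive charge and is triply bonded to C2, and C2 carries one hydrogen atom. In the alkyne `c1ccc([C:3]#[CH:8])nc1`, C3 carries a pyridine ring, attached through the ring carbon next to the pyridine nitrogen, and C8, at the end of the triple bond, carries one hydrogen atom.

The whole step, with these labels, is `c1ccc([N-:7][N+:4]#[CH:2])cc1.c1ccc([C:3]#[CH:8])nc1>>c1ccc(-[n:7]2[n:4][cH:2][c:3](-c3ccccn3)[cH:8]2)cc1`.

The step drawn here, read from left to right, is a 1,3-dipolar cycloaddition of a nitrile imine to an alkyne.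

What stands on the product side? The product `c1ccc(-[n:7]2[n:4][cH:2][c:3](-c3ccccn3)[cH:8]2)cc1` is a pyrazole, a five-membered ring with two neighbouring nitrogen atoms.

Which bonds are new? Two bonds form. C2-C3 joins the hydrogen-bearing carbon of the nitrile imine to the alkyne carbon that holds the pyridine ring. N7-C8 joins the phenyl-bearing nitrogen to the alkyne carbon that holds hydrogen. Read from N7, the ring runs through N4, C2, C3 and C8 and closes back on N7.

Which bonds are gone? No bond between two labelled atoms is gone. The triple bonds C2-N4 and C3-C8 of the two reactants both stand in the product as ring bonds of the pyrazole.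

What becomes of the formal charges? The product is drawn neutral at N4 and N7 alike.

Reaction energies are differences between the separate, relaxed molecules of the two sides; the two levels differ in how the energy is computed, not in the structures: the geometries are those of B3LYP-D3(BJ)/def2-SVP; the energies are electronic, in the gas phase.

From B3LYP-D3(BJ)/def2-SVP to B3LYP-D3(BJ)/def2-TZVP this step's reaction energy goes from -112.2 kcal/mol to -104.1 kcal/mol: a shift of +8.1 kcal/mol.

Over 384 counted steps of this class, the median shift is +8.7 kcal/mol, with eight of ten between +7.9 kcal/mol and +10.2 kcal/mol; among those counted, this step lies inside that span.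

On a further step of the class, add 8.7 kcal/mol to the value at B3LYP-D3(BJ)/def2-SVP, and the result estimates that step's reaction energy at B3LYP-D3(BJ)/def2-TZVP; 1.5 kcal/mol is the margin (how far that span reaches from its median); it is the shift's spread that the margin measures: how near either level comes to the true value is another matter.

For this step the rule yields -112.2 kcal/mol plus 8.7 kcal/mol, that is -103.5 kcal/mol; the calculation at B3LYP-D3(BJ)/def2-TZVP has -104.1 kcal/mol; the two values lie 0.6 kcal/mol apart, inside the margin.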